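Start with what the forecaster could see: the two drawn molecules, the product, the list of bonds that change, and the question. What could it not see? Any length, any bond order, any energy of the calculation. Here is the reaction, with labels on the reacting atoms: `N#C[c:1]1[cH:6][cH:2]o[cH:5]1.N/C(=[O+]\[B-](F)(F)F)[CH:4]=[CH2:7]>>N#C[C:1]1=[CH:6][C@H:2]2O[C@@H:5]1[C@@H:4](/C(N)=[O+]/[B-](F)(F)F)[CH2:7]2`. To fix the names, partner A is `N#C[c:1]1[cH:6][cH:2]o[cH:5]1`, which bears C1, C2, C5 and C6, and partner B is `[CH2:7]=[CH:4]/C(N)=[O+]/[B-](F)(F)F`, which bears C4 and C7. Read the drawing with me. Partner A is a five-membered ring with one oxygen, and the cyano group stands on C1. C2 and C5 are the two ring carbons next to that oxygen. In partner B the end carbon of the alkene is C7, and C4 carries the amide carbon whose oxygen is bound to boron. C2-C7 forms and C5-C4 forms, so a new ring closes.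

How did the reasoning run from there? The forecaster reasoned that boron on the amide oxygen drains the alkene, and it reasoned that C7 would be the most electrophilic carbon. It thought that C2 would be the richer of the two ring carbons, since C2 stands away from the cyano group. A tight C2-C7 contact was therefore expected at the saddle point. The C5-C4 contact was expected to stay long, since C5 stands next to the cyano-bearing carbon and C4 carries the amide. The forecaster argued that so activated an alkene should need little reorganisation of bonding, so the saddle point should come early. For the barrier, the forecaster thought that the cyano group would make the ring a poorer donor. It reasoned that bringing two molecules together would add a cost in free energy.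

Now to the calculation, beginning with geometry. The reacting atoms form a ring of six atoms at the transition state, in the endo arrangement. The optimised saddle point has a C2-C7 distance of 1.82 Å at the transition state. For this contact, the forecast of 2.10 Å for C2-C7 is 0.28 Å longer than the calculated value. What about the other new bond? The same structure shows a C5-C4 distance of 2.55 Å. The forecast of 2.55 Å for C5-C4 is exactly the calculated value and counts as a hit.

How far have the bonds come? One convention before we look: by bond order is meant the Wiberg bond order in the IAO basis, by charge the IAO charge, at B3LYP-D3(BJ)/def2-SVP. With that settled, C2-C7 has covered 66% of the way to its product bond order at the transition state, while C5-C4 has covered 27% of the way to its product bond order. Over the pair, the two forming bonds have made 46% of their change in bond order on average. On the position of the saddle point along the path, the blind forecast that the transition state would be early does not hold: the saddle point is central.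

How high is the climb? You need the convention for energies: barriers are counted from the separated molecules; unless something else is named they are given in free energy (harmonic, 1 M), in the gas phase, at ωB97M-V/def2-TZVP//B3LYP-D3(BJ)/def2-SVP. The computed result is a 31.4 kcal/mol barrier in free energy (harmonic, 1 M) above the separated molecules at ωB97M-V/def2-TZVP//B3LYP-D3(BJ)/def2-SVP in the gas phase. Set against that number, the blind forecast of 25.0 kcal/mol for the barrier in free energy (harmonic, 1 M) above the separated molecules at ωB97M-V/def2-TZVP//B3LYP-D3(BJ)/def2-SVP in the gas phase lies 6.4 kcal/mol under the calculated value.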